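"If one group on the benzene ring is swapped, how far does the barrier for losing carbon monoxide move, and what moves with it?"

Let us begin with the one place that changes. On the benzene ring, the carbon next to the one that carries the opening ring bears a group, and eight groups are tried there: 4-pyridyl, 3-fluorophenyl, formyl, isopropyl, phenyl, acetyl(methyl)amino, 3,5-difluorophenyl and 4-fluorophenyl. The rest of the molecule stays as it is. We can work from the phenyl member as our drawing: `c1ccc(-c2ccccc2[C:8]2=[CH:3][C:9](=[O:2])[C:7](=[O:1])[O:10]2)cc1>>c1ccc(-c2ccccc2[C:8]([CH:3]=[C:9]=[O:2])=[O:10])cc1.[C-:7]#[O+:1]`.

Look first at what all eight share. The reactant carries a five-membered ring with one oxygen in it. Walk round that ring and you pass O10, C7, C9, C3 and C8. C7 and C9 each carry a doubly bonded oxygen, O1 and O2. C8 and C3 are joined by a double bond, and C8 holds the benzene ring. On the other side of the arrow stand two molecules: carbon monoxide, made of C7 and O1, and an open chain that keeps all the other atoms.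

To get there, two bonds must break: O10-C7 breaks and C7-C9 breaks. No bond forms between atoms that were apart. The bonds that remain rearrange: O10-C8 rises to a double bond, C9-C3 rises to a double bond, C7-O1 rises to a triple bond, and C3-C8 drops to a single bond. That is the same drawn change in every member.

Now, where does the varied group sit relative to all this? It stands on the benzene ring, outside the five-membered ring. Counted from C8, its first atom lies three bonds away.

As drawn, the eight groups fall into two sets. Five bring a second six-membered ring, bonded through a ring carbon: phenyl, the fluorinated groups 3-fluorophenyl, 4-fluorophenyl and 3,5-difluorophenyl, and 4-pyridyl, whose ring holds a nitrogen opposite the point of attachment. The other three have no such ring. Formyl is attached through a carbon doubly bonded to oxygen, isopropyl through a carbon with two methyl groups, and acetyl(methyl)amino through a nitrogen that also carries a methyl and an acetyl group.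

That leaves your questions open. How high is the barrier in each member? How wide is the spread? Which other quantity changes from member to member? The drawings alone cannot answer these, and for them we need the calculation. The level is ωB97M-V/def2-TZVP//B3LYP-D3(BJ)/def2-SVP in the gas phase and the energies are given in electronic energy, unless something else is named; a barrier is counted from the reactant at its lowest located minimum.

We will take the barriers two at a time. Beginning with two groups that carry a second ring, the barrier in electronic energy above the reactant at its lowest located minimum at ωB97M-V/def2-TZVP//B3LYP-D3(BJ)/def2-SVP in the gas phase for the 4-pyridyl member, 28.0 kcal/mol, and that for the 3-fluorophenyl member, 28.6 kcal/mol, are about the same. Next come two groups from the other set, and here the barrier in electronic energy above the reactant at its lowest located minimum at ωB97M-V/def2-TZVP//B3LYP-D3(BJ)/def2-SVP in the gas phase for the formyl member, 27.5 kcal/mol, and that for the isopropyl member, 27.6 kcal/mol, are about the same. Pairing a ring-bearing group with the group linked through nitrogen, the barrier in electronic energy above the reactant at its lowest located minimum at ωB97M-V/def2-TZVP//B3LYP-D3(BJ)/def2-SVP in the gas phase for the phenyl member, 28.1 kcal/mol, and that for the acetyl(methyl)amino member, 27.7 kcal/mol, are about the same. The remaining pair are both fluorinated, and the barrier in electronic energy above the reactant at its lowest located minimum at ωB97M-V/def2-TZVP//B3LYP-D3(BJ)/def2-SVP in the gas phase for the 3,5-difluorophenyl member, 28.0 kcal/mol, and that for the 4-fluorophenyl member, 27.9 kcal/mol, are about the same.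

What spread does that leave? The eight barriers span a range of 1.1 kcal/mol between the lowest and the highest value of the barrier in electronic energy above the reactant at its lowest located minimum at ωB97M-V/def2-TZVP//B3LYP-D3(BJ)/def2-SVP in the gas phase in the series.

Now for your second question, one quantity at a time. Begin with the energy of the whole reaction, from the ring to the two separate molecules. How does it look from member to member? Take the formyl group: the calculation finds a reaction energy for the formyl member of 12.8 kcal/mol in electronic energy between the separate, relaxed molecules of the two sides at ωB97M-V/def2-TZVP//B3LYP-D3(BJ)/def2-SVP in the gas phase. The phenyl group gives a reaction energy for the phenyl member of 14.1 kcal/mol in electronic energy between the separate, relaxed molecules of the two sides at ωB97M-V/def2-TZVP//B3LYP-D3(BJ)/def2-SVP in the gas phase. For the isopropyl group there is a reaction energy for the isopropyl member of 13.6 kcal/mol in electronic energy between the separate, relaxed molecules of the two sides at ωB97M-V/def2-TZVP//B3LYP-D3(BJ)/def2-SVP in the gas phase. The acetyl(methyl)amino group stands at a reaction energy for the acetyl(methyl)amino member of 13.4 kcal/mol in electronic energy between the separate, relaxed molecules of the two sides at ωB97M-V/def2-TZVP//B3LYP-D3(BJ)/def2-SVP in the gas phase. And the 3-fluorophenyl group has a reaction energy for the 3-fluorophenyl member of 13.7 kcal/mol in electronic energy between the separate, relaxed molecules of the two sides at ωB97M-V/def2-TZVP//B3LYP-D3(BJ)/def2-SVP in the gas phase.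

The next quantity needs a definition: bond orders are Wiberg bond orders in the IAO basis, at B3LYP-D3(BJ)/def2-SVP. With that in hand, we can ask how far O10-C7 and C7-C9 have come at the transition state. The transition state is late in all eight members. Let us look inside three members, with the distances beside the progress. The two breaking bonds have made 65% of their change in bond order on average at the transition state of the acetyl(methyl)amino member, with O10-C7 at 2.04 Å and C7-C9 at 2.07 Å. Now the 3-fluorophenyl group: the two breaking bonds have made 67% of their change in bond order on average at the transition state of the 3-fluorophenyl member, with O10-C7 at 2.06 Å and C7-C9 at 2.08 Å. And the formyl group: the two breaking bonds have made 66% of their change in bond order on average at the transition state of the formyl member, with O10-C7 at 2.06 Å and C7-C9 at 2.06 Å.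

One quantity is left to ask about: how evenly do the two breaking bonds change? The calculation expresses that as a synchronicity, and three groups give a synchronicity of 0.86 at the transition state of the formyl member, a synchronicity of 0.88 at the transition state of the isopropyl member and a synchronicity of 0.89 at the transition state of the acetyl(methyl)amino member.

Which of the two bonds has gone further, then? Put the question to the formyl group: at the transition state of the formyl member, O10-C7 is further along than C7-C9. With a second ring in place of the formyl group, O10-C7 is further along than C7-C9 at the transition state of the phenyl member. Turning to a fluorinated group, at the transition state of the 4-fluorophenyl member, C7-C9 is less advanced than O10-C7.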